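Let us start from the bonds that change in `C[O:4][C:9](O)(O)[C:2](C)=[CH2:1]>>C[O:4][CH2:1][C:2](C)=[C:9](O)O`. We have a carbon carrying two hydroxyl groups and a methoxy group, joined to a methyl-substituted alkene with a methylene end. The methoxy oxygen leaves that carbon and lands on the methylene: C9-O4 breaks and C1-O4 forms. The reacting atoms make a ring of four atoms at the transition state.

Reactant end of the path, transition state, product end: in that order, the labelled atoms' IAO charges, at B3LYP-D3(BJ)/def2-SVP, in e: C1 -0.29, -0.13, -0.03; C2 0.00, -0.10, -0.14; C9 0.56, 0.52, 0.39; O4 -0.40, -0.63, -0.39.

O4 is the methoxy oxygen, which keeps its methyl group throughout, and of the three places it is at the transition state that O4 is most negative: by 0.23 e against the reactant end of the path, by 0.24 e against the product end. C1 is the methylene end of the alkene, the carbon that the methoxy oxygen attacks, and among the labelled atoms C1 has become more positive by 0.16 e on the way to the transition state, more than any other.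

Bond by bond, the Wiberg order (IAO basis, at B3LYP-D3(BJ)/def2-SVP) at the reactant end of the path, the transition state, the product end: C1-O4 0.01, 0.33, 0.95; C9-O4 0.94, 0.22, 0.01; C2-C1 1.92, 1.52, 1.01; C9-C2 0.94, 1.24, 1.67.

C9-O4 ties the methoxy oxygen to the carbon with the two hydroxyl groups, C1-O4 ties it to the methylene carbon, and of the bonds that form or break, C9-O4, which breaks, has come furthest at the transition state, 77% of its change in bond order, and C1-O4, which forms, least, 34%. The synchronicity at the transition state is 0.61: it is counted only over the bonds that form or break (C1-O4 and C9-O4), not over those that only change their order, and 1 would mean that all of them have gone through the same share of their change in bond order.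

Reactant end of the path, transition state, product end: in that order, the sum of the Wiberg orders of the changing bonds that end at one atom: O4 (C1-O4 and C9-O4): 0.95, 0.55, 0.96, the transition state's the lowest of the three; C1 (C1-O4 and C2-C1): 1.93, 1.85, 1.96, the transition state's neither the lowest nor the highest of the three by as much as 0.10. Of every 100 labelled atoms, in the steps computed for this set as this one was, that have two or more changing bonds and are more negative at the transition state than at either end of the path, the sum of these bonds' orders is lowest at the transition state, by 0.10 or more against both ends, in 95, neither lowest nor highest by that much in 5, and highest in 0; O4 is one of the 95 with the lowest sum at the transition state.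

For this passage of the methoxy group across the three-carbon chain, the calculation gives us a 65.0 kcal/mol barrier in electronic energy above the minimum at the reactant end of the path at ωB97M-V/def2-TZVP//B3LYP-D3(BJ)/def2-SVP in the gas phase.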